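A: On seeing the structures, the forecaster thought of an alkyl carbon handed from one nitrogen to the other over a three-atom nitrogen-carbon-nitrogen unit.

B: Let us put the structures down. The reactant is `CCN(O)/C(C)=N/N`, with labels `C/[C:4](=[N:9]\N)[N:3](O)[CH2:5]C`, and the product is `CCN(N)/C(C)=N/O`.

A: In the reactant the methylene carbon C5 of the ethyl group is bonded to N3, the nitrogen that carries the hydroxyl group. In the product C5 is bonded to N9, the nitrogen that carries the amino group. C5-N3 breaks and C5-N9 forms. The double bond drawn at C4-N9 drops to a single bond, and N3-C4 rises to a double bond. The reacting atoms C5, N3, C4 and N9 make a ring of four atoms at the saddle point.

B: What did the forecaster make of the barrier?

A: The forecaster reasoned that a shift of this kind is disfavoured by orbital symmetry for a group that keeps its configuration. It reasoned that a primary alkyl carbon has no easy means to invert or to stabilise radical or cation character. The forecaster expected help from the lone pairs of both nitrogens and from the neighbouring hydroxyl and amino groups. It thought that the hydroxyl group would make N3 a somewhat better leaving group. The barrier should therefore be very high, the forecaster argued, but it expected that assistance to bring the figure down somewhat.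

B: And the geometry?

A: The forecaster reasoned that the breaking and forming bonds are of the same type, so the saddle point should be nearly symmetric. It expected two long partial bonds from C5, with the breaking one only slightly longer than the forming one. The forecaster judged the transition state to be central.

B: Now the calculation, and whose numbers these are.

A: Here is what stands behind them.

The energies are electronic energies at B3LYP-D3/TZVP in the gas phase, each side as the set optimised it: the energies and the saddle point come from the RGD1 data set, which assigned the saddle point to this reaction with a trained classifier and reports no path followed from it at a DFT level. Ours are the bond orders (Wiberg, IAO basis) and the IAO charges, at B3LYP-D3(BJ)/def2-SVP on the set's geometries.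

B: How does C5 sit between its two nitrogens?

A: The calculation gives lengths of 2.24 Å for C5-N9 and 2.18 Å for C5-N3 at the transition state. The forecaster's guess that the breaking bond would be the longer of the two does not hold. The bond orders there are a C5-N9 bond order of 0.37 and a C5-N3 bond order of 0.38.

B: And the two bonds to C4?

A: The calculation gives an N3-C4 bond order of 1.44 and a C4-N9 bond order of 1.44.

B: How far has the exchange come?

A: In shares of the change, on average the two forming and breaking bonds stand at 50% of their change in bond order.

B: The energies, then.

A: The calculation gives a 64.8 kcal/mol barrier above the reactant. Between the two sides it gives a reaction energy that comes to -2.9 kcal/mol. For the back reaction it gives a reverse barrier of 67.7 kcal/mol above the product.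

B: Then the verdicts, item by item. The barrier?

A: On the barrier: the blind forecast of 48.0 kcal/mol for the barrier lies 16.8 kcal/mol under the calculated value.

B: The place of the transition state?

A: On its position: the blind forecast that the transition state would be central holds: the transition state is central.

B: The forming bond?

A: On C5-N9: the blind forecast of 2.05 Å for C5-N9 at the transition state is 0.19 Å shorter than the calculated value.

B: The breaking bond?

A: On C5-N3: the forecast of 2.10 Å for C5-N3 is 0.08 Å shorter than the calculated value and counts as a hit.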